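The forecaster could see the two structures and the list of bonds that change, and could see no number from the calculation. The reaction as drawn is `[H]/N=[CH:4]\[C@H:8](O)[CH:6]=[CH2:9]>>[H]/N=[CH:4]\[CH2:9]/[CH:6]=[CH:8]/O`.

In the reactant, C8 carries the hydroxyl group, the imine carbon C4 and the vinyl carbon C6, and C6 is double-bonded to the terminal methylene carbon C9. In the product, C4 sits on C9, and the hydroxyl group stands on an alkene carbon, which makes the product an enol. So C8-C4 breaks, C4-C9 forms, C6-C9 drops to a single bond and C8-C6 rises to a double bond. The double bond between nitrogen and C4 stays as drawn.

From these structures the step would read as a shift of C4 from one end of a three-carbon unit to the other, with the bonds changing in one motion. The forecaster reasoned that such a shift of a carbon group would be geometrically awkward. It reasoned that a passage with retention at C4 would be orbitally disfavoured. The forecaster judged that the other routes would be hard on a small migrating group. The hydroxyl group on C8 and the imine on C4 should both help by stabilizing the developing radical or charge character. The enol should add some thermodynamic pull. The forecaster concluded that none of this would remove the orbital problem. The barrier was therefore expected to be set by that problem.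

The forecaster pictured C4 bridging over C8 and C9 with two partial bonds. The forecaster reasoned that the breaking and forming bonds were of one type and that the three-carbon unit was nearly symmetric. It concluded that the transition state should be central, midway between reactant and product. The forecaster expected the breaking C8-C4 bond to be stretched. The forecaster expected the forming C4-C9 bond to be slightly longer than C8-C4 since C9 was the unsubstituted end and the step should release only a modest amount of energy.

Now to the calculation, and first to the terms of its energies: the level is ωB97M-V/def2-TZVP//B3LYP-D3(BJ)/def2-SVP in the gas phase and the energies are given in electronic energy, unless something else is named; a barrier is counted from the minimum at the reactant end of the path. The climb to the saddle point comes out as a barrier of 87.6 kcal/mol in electronic energy above the minimum at the reactant end of the path at ωB97M-V/def2-TZVP//B3LYP-D3(BJ)/def2-SVP in the gas phase. The blind forecast of 48.0 kcal/mol for the barrier in electronic energy above the minimum at the reactant end of the path at ωB97M-V/def2-TZVP//B3LYP-D3(BJ)/def2-SVP in the gas phase lies 39.6 kcal/mol under the calculated value. Over the whole step, the calculation arrives at a -5.1 kcal/mol reaction energy in electronic energy between the minima at the two ends of the path at ωB97M-V/def2-TZVP//B3LYP-D3(BJ)/def2-SVP in the gas phase.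

Next comes the geometry, where the reacting atoms C4, C8, C6 and C9 form a ring of four atoms at the transition state. The old bond begins with a C8-C4 distance of 1.52 Å at the reactant end of the path, and the saddle point has a C8-C4 distance of 2.18 Å at the transition state. The forecast of 2.12 Å for C8-C4 is 0.06 Å shorter than the calculated value and counts as a hit. The new bond ends up with a C4-C9 distance of 1.51 Å at the product end of the path, and the saddle point shows a C4-C9 distance of 2.13 Å at the transition state. The forecast of 2.20 Å for C4-C9 is 0.07 Å longer than the calculated value and counts as a hit. Set side by side, C8-C4 at the transition state, 2.18 Å, is longer than C4-C9, 2.13 Å.

Besides distances, the saddle point can be read in two other ways, and here by bond order is meant the Wiberg bond order in the IAO basis, by charge the IAO charge, at B3LYP-D3(BJ)/def2-SVP. The optimised structure has a C4-C9 bond order of 0.37 at the transition state and a C8-C4 bond order of 0.32. Within the three-carbon unit it has a C8-C6 bond order of 1.31 and a C6-C9 bond order of 1.28.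

Among the atoms, the calculation has C4 with a charge of 0.04 e at the reactant end of the path and C4 with a charge of 0.11 e at the transition state. At the other end of the new bond stands C9 with a charge of -0.29 e at the reactant end of the path and C9 with a charge of -0.42 e at the transition state. At the old point of attachment stands C8 with a charge of 0.06 e at the reactant end of the path and C8 with a charge of 0.00 e at the transition state.

The motion across the saddle point comes with a single imaginary frequency of 1063i cm-1. C4-C9 makes up 62% of the stretching of the two forming and breaking bonds in the imaginary mode, and C8-C4 makes up 38% of the stretching of the two forming and breaking bonds in the imaginary mode.

What remains is the position of the saddle point on the path. C4-C9 stands at 36% of its change in bond order at the transition state, and C8-C4 stands at 67% of its change in bond order. At the transition state, C8-C4 is further along than C4-C9. The two forming and breaking bonds have made 52% of their change in bond order on average at the transition state. Along the path the bonds change in one stage. The blind forecast that the transition state would be central holds: the saddle point is central.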